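The azide `Clc1ccc([N:9]=[N+:8]=[N-:7])cc1` has three nitrogens in a row. N9 carries the chlorophenyl ring, N8 stands in the middle with the formal positive charge, and N7 is the bare terminal nitrogen with the formal negative charge. The alkyne `c1coc([C:3]#[CH:4])c1` has two carbons joined by a triple bond. C3 carries the furan ring, and C4 is the terminal carbon with its hydrogen. Each reacting end of the azide can therefore meet either end of the alkyne.

What are the two ways of joining them? The path named substituted carbon at substituted nitrogen is drawn as `Clc1ccc([N:9]=[N+:8]=[N-:7])cc1.c1coc([C:3]#[CH:4])c1>>Clc1ccc(-[n:9]2[n:8][n:7][cH:4][c:3]2-c2ccco2)cc1`. Here N9-C3 and N7-C4 form. The chlorophenyl ring and the furan ring end up on neighbouring atoms of the new ring. The path named substituted carbon at terminal nitrogen is drawn as `Clc1ccc([N:9]=[N+:8]=[N-:7])cc1.c1coc([C:3]#[CH:4])c1>>Clc1ccc(-[n:9]2[n:8][n:7][c:3](-c3ccco3)[cH:4]2)cc1`. Here N9-C4 and N7-C3 form instead, and C4 with its hydrogen stands between the two atoms that bear the rings. Both products hold a five-membered ring made of N9, N8, N7, C3 and C4. The same atoms are involved on both paths, and only the pairing differs.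

Which pairing would the structures alone suggest? The forecaster reasoned that N9 would be the more nucleophilic end of the azide. The forecaster thought that C4 would accept electron density more readily and that the furan ring would conjugate with C3 and shield it. Those points would pair N9 with C4 and N7 with C3. In the rival pairing the two aromatic rings would have to approach one another on adjacent ring atoms and twist out of plane, and the forecaster expected that this would raise the barrier. The forecaster expected that the substituted carbon at terminal nitrogen path would have the lower barrier.

For the energies, the level is ωB97M-V/def2-TZVP//B3LYP-D3(BJ)/def2-SVP in the gas phase, the energies are given in electronic energy and a barrier is counted from the separated molecules, unless something else is named. The blind forecast that the substituted carbon at terminal nitrogen path would have the lower barrier does not hold: the barrier in electronic energy above the separated molecules at ωB97M-V/def2-TZVP//B3LYP-D3(BJ)/def2-SVP in the gas phase on the substituted carbon at terminal nitrogen path, 18.8 kcal/mol, and that on the substituted carbon at substituted nitrogen path, 18.8 kcal/mol, are about the same.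

How far apart do the two barriers lie? In the calculation, the barrier in electronic energy above the separated molecules at ωB97M-V/def2-TZVP//B3LYP-D3(BJ)/def2-SVP in the gas phase of the substituted carbon at substituted nitrogen path and that of the substituted carbon at terminal nitrogen path lie 0.0 kcal/mol apart, which counts as about the same. The substituted carbon at substituted nitrogen path and the substituted carbon at terminal nitrogen path lie too close to name a winner.

What do the two transition states look like? For this question, by bond order is meant the Wiberg bond order in the IAO basis, by charge the IAO charge, at B3LYP-D3(BJ)/def2-SVP. The transition state is early in both paths. Each path has two forming bonds to follow. In the pairing of N9 with C3, N9-C3 has made 17% of its change in bond order at the transition state of the substituted carbon at substituted nitrogen path, and N7-C4 has made 27% of its change in bond order. In the pairing of N9 with C4, N9-C4 has made 22% of its change in bond order at the transition state of the substituted carbon at terminal nitrogen path, and N7-C3 has made 21% of its change in bond order. For that second pairing, N9-C4 and N7-C3 are about equally far along at the transition state of the substituted carbon at terminal nitrogen path.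

Where does the charge sit on the reacting atoms? The terminal nitrogen comes up for comparison here: the charge on N7 at the transition state of the substituted carbon at terminal nitrogen path, -0.14 e, and that at the transition state of the substituted carbon at substituted nitrogen path, -0.14 e, are about the same. The other reacting atoms of the pairing of N9 with C3 carry -0.19 e on N9 at the transition state of the substituted carbon at substituted nitrogen path, -0.01 e on C3 and -0.18 e on C4. The corresponding atoms of the pairing of N9 with C4 carry -0.17 e on N9 at the transition state of the substituted carbon at terminal nitrogen path, -0.06 e on C3 and -0.18 e on C4.

What happens at the far end of each path, once the ring has closed? For the two products, the reaction energy in electronic energy between the separate, relaxed molecules of the two sides at ωB97M-V/def2-TZVP//B3LYP-D3(BJ)/def2-SVP in the gas phase on the substituted carbon at terminal nitrogen path, -73.6 kcal/mol, is lower than that on the substituted carbon at substituted nitrogen path, -71.4 kcal/mol.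

And how do the barriers look at the level used for the geometries? There, the barrier in electronic energy above the separated molecules at B3LYP-D3(BJ)/def2-SVP in the gas phase on the substituted carbon at terminal nitrogen path, 13.2 kcal/mol, and that on the substituted carbon at substituted nitrogen path, 12.3 kcal/mol, are about the same.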